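The forecaster could see the drawn structures, the bonds that change, the level and the medium. It could see no number of the calculation. The reaction as drawn is `CC(=O)O/[CH:7]=[CH:9]\[CH:6]=[CH2:1].FC[CH:4]=[O:3]>>CC(=O)O[C@H:7]1[CH:9]=[CH:6][CH2:1][O:3][C@H:4]1CF`.

As drawn, from left to right, this step is a hetero-Diels-Alder reaction of a diene with a heterodienophile.

Partner A is `[CH2:1]=[CH:6]/[CH:9]=[CH:7]\OC(C)=O`, which bears C1, C6, C7 and C9, and partner B is `[O:3]=[CH:4]CF`, which bears O3 and C4. C7 carries the oxygen of the ester group, and C4, the carbonyl carbon of partner B, carries the fluoromethyl group. The new bonds are C7-C4 and C1-O3, and they close a six-membered ring. In the drawing, C9-C6 rises to a double bond, C7-C9 and C6-C1 drop to single bonds, and C4-O3 drops to a single bond.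

How high should the barrier be? The forecaster pictured the diene as the donor and the carbonyl as the acceptor. It reasoned that the oxygen substituent should raise the occupied orbital of the diene. It also thought that the fluoromethyl group should lower the empty orbital of the carbonyl. The step was expected to be feasible and still demanding, since an aldehyde with no acid to activate it should be a reluctant partner. The forecaster argued that the frontier coefficients should favour the other ring closure more strongly, and that this should push the barrier up somewhat. The forecaster concluded with a figure for the barrier that included zero-point energy.

What should the forming bonds look like at the transition state? The forecaster expected them to be unequal. It reasoned that carbon-carbon bonding should run ahead of carbon-oxygen bonding, with the carbonyl carbon as the site where bonding should develop first. C7-C4 should then be the shorter partial bond, and C1-O3 should stay long.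

Where on the path should the transition state lie? The forecaster judged that a demanding barrier and a moderate release of energy should place it around the midpoint, like neither end.

So to the climb itself. Unless something else is named, barriers are counted from the separated molecules and given in electronic energy with zero-point energy, in the gas phase, at ωB97M-V/def2-TZVP//B3LYP-D3(BJ)/def2-SVP. The transition state computed for this step is the exo one; the endo one lies lower in energy. The step as a whole comes out at a -23.7 kcal/mol reaction energy at ωB97M-V/def2-TZVP//B3LYP-D3(BJ)/def2-SVP in the gas phase, in electronic energy with zero-point energy, between the separate, relaxed molecules of the two sides. The climb can be split into the distortion of each partner and the interaction between them: the 32.1 kcal/mol of electronic energy to distort partner A, the 14.6 kcal/mol of electronic energy to distort partner B and the electronic interaction energy of -23.3 kcal/mol between them add up to the barrier of 23.4 kcal/mol in electronic energy above the separated molecules at B3LYP-D3(BJ)/def2-SVP in the gas phase. Several levels of theory can then be set side by side. The barrier in electronic energy with zero-point energy above the separated molecules in the gas phase, always with the saddle point and the minima on both sides as optimised at B3LYP-D3(BJ)/def2-SVP, comes to 26.0 kcal/mol at B3LYP-D3(BJ)/def2-SVP, 34.2 kcal/mol at B3LYP/6-31G(d), 27.3 kcal/mol at M06-2X/6-31G(d), 33.6 kcal/mol at ωB97X-D/6-311+G(d,p) and 32.9 kcal/mol at ωB97M-V/def2-TZVP. The blind forecast of 28.0 kcal/mol for the barrier in electronic energy with zero-point energy above the separated molecules at ωB97M-V/def2-TZVP//B3LYP-D3(BJ)/def2-SVP in the gas phase turned out 4.9 kcal/mol too low.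

Which pair of frontier orbitals lies closer in energy? The gap from the HOMO of partner A to the LUMO of partner B at B3LYP-D3(BJ)/def2-SVP, 4.9 eV, is smaller than the gap from the HOMO of partner B to the LUMO of partner A at B3LYP-D3(BJ)/def2-SVP, 6.3 eV.

What does the saddle point look like? The calculation characterises it by a single imaginary frequency of 558i cm-1, and the path has a single stage.

Now the new carbon-carbon bond. The path ends with C7-C4 at 1.53 Å at the product end of the path, and the saddle point has C7-C4 at 2.11 Å at the transition state. The forecast of 2.05 Å for C7-C4 turned out 0.06 Å too short, which counts as a hit.

The carbon-oxygen bond comes next. The path ends with C1-O3 at 1.41 Å at the product end of the path, and the optimised saddle point holds C1-O3 at 1.99 Å at the transition state. The forecast of 2.35 Å for C1-O3 turned out 0.36 Å too long.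

That leaves the position of the transition state on the path. Bond orders are Wiberg bond orders in the IAO basis and charges are IAO charges, at B3LYP-D3(BJ)/def2-SVP. The bond order of C7-C4 at the transition state, 0.43, and that of C1-O3, 0.39, are about the same. Along the chain of partner A the computed structure has a bond order of 1.36 for C7-C9 at the transition state, a bond order of 1.46 for C9-C6 and a bond order of 1.42 for C6-C1. The carbonyl of partner B has a bond order of 1.43 for C4-O3. Between the partners, partner A has given up 0.22 e of charge at the transition state, and partner B has taken up 0.22 e of charge at the transition state. C7-C4 stands at 44% of its change in bond order at the transition state, and C1-O3 stands at 40% of its change in bond order. The two forming bonds have made 42% of their change in bond order on average. The blind forecast that the transition state would be central holds: the transition state is central.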